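Azide pair, one group swapped. As drawn, the cyanomethyl member is `N#CC[N:5]=[N+:9]=[N-:1].Fc1cccc([C:3]#[CH:8])c1>>N#CC[n:5]1[n:9][n:1][c:3](-c2cccc(F)c2)[cH:8]1`. The azide `N#CC[N:5]=[N+:9]=[N-:1]` has a methylene carrying a cyano group on N5, the nitrogen at the substituted end; N1 is the terminal nitrogen, and N9 stands between them. The alkyne `[CH:8]#[C:3]c1cccc(F)c1` has a fluorophenyl ring on C3 and a hydrogen on C8, and it is the partner in both members. The second member swaps only the group on N5: its azide is `C[Si](C)(C)N=[N+]=[N-]`, with a trimethylsilyl group in that position.

N5-C8 forms and N1-C3 forms, and the triazole ring closes. So the change sits directly on an atom that gains a bond.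

What should a group on N5 do to the barrier? The forecaster reasoned that the cyano group would pull density out of the methylene and away from N5. It expected that to make the azide a stronger electrophile toward the aryl alkyne, with donation from the alkyne into the azide as the main interaction at the transition state. The forecaster reasoned that silicon would push density onto N5 and weaken that interaction. The trimethylsilyl group was also expected to add to the distortion cost as N5-C8 forms. The forecaster concluded that the cyanomethyl azide would have the lower barrier. It reasoned that the shared alkyne and a similar bend in both azides should limit the gap between the two.

The level is ωB97M-V/def2-TZVP//B3LYP-D3(BJ)/def2-SVP in the gas phase, the energies are given in electronic energy and a barrier is counted from the separated molecules, unless something else is named. The blind forecast that the cyanomethyl member would have the lower barrier holds: the barrier in electronic energy above the separated molecules at ωB97M-V/def2-TZVP//B3LYP-D3(BJ)/def2-SVP in the gas phase for the trimethylsilyl member, 22.4 kcal/mol, is higher than that for the cyanomethyl member, 20.1 kcal/mol. On the size of the gap, the blind forecast of 2.5 kcal/mol for the gap by which the cyanomethyl member would lie below the other, both barriers taken in electronic energy above the separated molecules at ωB97M-V/def2-TZVP//B3LYP-D3(BJ)/def2-SVP in the gas phase, came out 0.2 kcal/mol too large, which counts as a hit. Read from one member to the other, the barrier in electronic energy above the separated molecules at ωB97M-V/def2-TZVP//B3LYP-D3(BJ)/def2-SVP in the gas phase of the trimethylsilyl member lies 2.3 kcal/mol above that of the cyanomethyl member.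

Now the transition states, one bond at a time. The varied group stands on N5. The next bond to ask about is N5-C8. N5-C8 at the transition state of the cyanomethyl member, 2.17 Å, is longer than that bond at the transition state of the trimethylsilyl member, 2.11 Å. Then N1-C3, set beside N5-C8 inside each member. N5-C8 at the transition state of the cyanomethyl member, 2.17 Å, is shorter than N1-C3, 2.25 Å. N5-C8 at the transition state of the trimethylsilyl member, 2.11 Å, is shorter than N1-C3, 2.23 Å.

Those are distances; how far each bond has come is a separate question. By bond order is meant the Wiberg bond order in the IAO basis, at B3LYP-D3(BJ)/def2-SVP. At the transition state of the cyanomethyl member, N5-C8 and N1-C3 are about equally far along, and N5-C8 and N1-C3 are about equally far along at the transition state of the trimethylsilyl member. Across the two members, the two members are about the same in the N1-C3 distance, the share of its change in bond order that N5-C8 has made and the share of its change in bond order that N1-C3 has made, all at the transition state. And where on the path do the saddle points sit? The transition state is early in both members.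

Both paths end in a triazole, `N#CC[n:5]1[cH:8][c:3](-c2cccc(F)c2)[n:1][n:9]1` on one side and `C[Si](C)(C)[n:5]1[cH:8][c:3](-c2cccc(F)c2)[n:1][n:9]1` on the other, with the varied group still on N5. The reaction energy in electronic energy between the separate, relaxed molecules of the two sides at ωB97M-V/def2-TZVP//B3LYP-D3(BJ)/def2-SVP in the gas phase for the trimethylsilyl member, -68.7 kcal/mol, is higher than that for the cyanomethyl member, -74.3 kcal/mol. Back at the barriers for a moment, the barrier in electronic energy above the separated molecules at B3LYP-D3(BJ)/def2-SVP in the gas phase for the trimethylsilyl member, 17.1 kcal/mol, is higher than that for the cyanomethyl member, 14.5 kcal/mol.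

And how does the N5-C8 distance at the transition state go with the barrier in this pair?

In this pair the lower barrier in electronic energy above the separated molecules at ωB97M-V/def2-TZVP//B3LYP-D3(BJ)/def2-SVP in the gas phase goes with the longer N5-C8 distance at the transition state.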